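How high is the barrier of `C1C[N+:6]([O-:5])=[CH:4]C1.C[C:8](C)=[CH:9]C(=O)C(F)(F)F>>C[C:8]1(C)[C@@H:4]2CCC[N:6]2[O:5][C@H:9]1C(=O)C(F)(F)F` at each level of theory, and what does each level other than the geometry's own do to it?

The bonds that have to be made are C4-C8 and O5-C9. In the drawing nothing breaks outright: C4-N6 drops to a single bond, and C8-C9 drops to a single bond. As drawn, from left to right, this step is a 1,3-dipolar cycloaddition of a nitrone to an alkene. C4 is the ring carbon bearing one hydrogen, and it is double-bonded to N6. N6 carries the formal plus charge and O5, bonded to N6, carries the formal minus charge. On the alkene, C8 bears two methyl groups, while C9 bears one hydrogen and the trifluoroacetyl group. The new bonds therefore tie C4 to the carbon with the two methyl groups and O5 to the carbon with the trifluoroacetyl group, and C4, C8, C9, O5 and N6 then stand in one ring of the product.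

The saddle point and the minima on both sides were optimised at B3LYP-D3(BJ)/def2-SVP; every other level named here is a single point on those geometries. At the saddle point the reacting atoms form a ring of five atoms, and its shape is exo, with the carbonyl of the trifluoroacetyl group s-cis to the reacting C8-C9 double bond. Three questions are open. What does each other level do to the barrier? How high is the barrier at each level? What reaction energy belongs to each level?

For all that comes next, energies are given in electronic energy at B3LYP-D3(BJ)/def2-SVP in the gas phase and a barrier is counted from the separated molecules, unless something else is named. The shifts come before the barriers. The geometry's own level carries a dispersion term. At B3LYP-D3(BJ)/def2-SVP, in electronic energy, the D3(BJ) dispersion term lowers the barrier, counted from the separated molecules, by 10.9 kcal/mol. Two other levels remain. With B3LYP-D3(BJ)/def2-SVP as the reference, M06-2X/6-311+G(d,p)//B3LYP-D3(BJ)/def2-SVP gives a barrier, counted from the separated molecules, that is 4.2 kcal/mol higher, in electronic energy in the gas phase. The remaining level has its own shift: with B3LYP-D3(BJ)/def2-SVP as the reference, ωB97X-D/def2-TZVP//B3LYP-D3(BJ)/def2-SVP gives a barrier, counted from the separated molecules, that is 7.7 kcal/mol higher, in electronic energy in the gas phase.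

Now the barriers themselves, in the same order of levels. On the geometries optimised at B3LYP-D3(BJ)/def2-SVP, the saddle point's and those of the minima on both sides, the barrier in electronic energy above the separated molecules in the gas phase comes to 6.9 kcal/mol at B3LYP-D3(BJ)/def2-SVP, 17.8 kcal/mol at B3LYP/def2-SVP, 11.1 kcal/mol at M06-2X/6-311+G(d,p) and 14.6 kcal/mol at ωB97X-D/def2-TZVP.

What remains is the energy of the whole step, from the two separate molecules to the product. The geometry's own level gives a -19.1 kcal/mol reaction energy at B3LYP-D3(BJ)/def2-SVP in the gas phase, in electronic energy, between the separate, relaxed molecules of the two sides. Its counterpart with the dispersion term left out gives a -8.7 kcal/mol reaction energy at B3LYP/def2-SVP//B3LYP-D3(BJ)/def2-SVP in the gas phase, in electronic energy, between the separate, relaxed molecules of the two sides. The third level in the order gives a -25.5 kcal/mol reaction energy at M06-2X/6-311+G(d,p)//B3LYP-D3(BJ)/def2-SVP in the gas phase, in electronic energy, between the separate, relaxed molecules of the two sides. The fourth gives a -19.5 kcal/mol reaction energy at ωB97X-D/def2-TZVP//B3LYP-D3(BJ)/def2-SVP in the gas phase, in electronic energy, between the separate, relaxed molecules of the two sides.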